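`O=[C:8]1[CH:6]=[C:9](C(F)(F)F)[C@H:7]1c1ccco1`

Which bonds are made and broken among C8, C6, C9 and C7 in `O=[C:8]1[CH:6]=[C:9](C(F)(F)F)[C@H:7]1c1ccco1>>O=[C:8]=[CH:6]/[C:9](C(F)(F)F)=[CH:7]\c1ccco1`, and what barrier does the step carry?

As drawn, from left to right, this step is an electrocyclic ring opening of a cyclobutenone to a vinylketene.

The one bond that has to break is C8-C7, the ring bond between the carbonyl carbon and the saturated ring carbon. C8-C6 rises to a double bond. C9-C7 rises to a double bond. C6-C9 drops to a single bond. No bond forms between atoms that are apart in the reactant: the other three bonds join the same atoms on both sides of the arrow and differ in order.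

The reactant, `O=[C:8]1[CH:6]=[C:9](C(F)(F)F)[C@H:7]1c1ccco1`, has a four-membered ring made up of C8, C6, C9 and C7. C8 is the carbonyl carbon of the ring: it carries the oxygen outside the ring and is bonded to C6 and C7. C6 bears one hydrogen and is joined to C9 by the ring double bond. C9 carries the trifluoromethyl group. C7 is the saturated carbon of the ring and a stereocentre: it bears one hydrogen and a furan ring, attached through the furan carbon next to the furan oxygen. The carbon-oxygen double bond at C8, the furan ring and the trifluoromethyl group stand outside the bonds that change.

In the product, `O=[C:8]=[CH:6]/[C:9](=[CH:7]\c1ccco1)C(F)(F)F`, the four-membered ring is open, C8 is a ketene carbon with two double bonds and two neighbours, and C7 has become an alkene carbon holding its hydrogen and furan ring, its stereocentre gone.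

On geometries from B3LYP-D3(BJ)/def2-SVP throughout: electronic energies in the gas phase, with barriers from the minimum at the reactant end of the path.

This step's barrier reads 27.3 kcal/mol at M06-2X/def2-TZVP and 28.8 kcal/mol at ωB97M-V/def2-TZVP, a move by +1.5 kcal/mol.

That move has a median of +0.9 kcal/mol in its class (91 steps computed alike) and runs from +0.6 kcal/mol to +1.5 kcal/mol in eight of ten: this step lies at the upper edge of that span.

A next step of this class computed alike: its barrier at M06-2X/def2-TZVP plus the class's median, give or take 0.6 kcal/mol, is what to expect at ωB97M-V/def2-TZVP: it held in eight of ten or more of these steps.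

Held against this step: the sum, 28.2 kcal/mol, lies 0.6 kcal/mol from the barrier at ωB97M-V/def2-TZVP, 28.8 kcal/mol: inside the allowance.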